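Two bonds have to be made in `CC(C)/[CH:7]=[S+:5]/[O-:1].c1csc([CH:9]=[CH2:6])n1>>CC(C)[C@H:7]1[S:5][O:1][C@H:9](c2nccs2)[CH2:6]1`: C7-C6 and O1-C9. C7-S5 drops to a single bond, and C6-C9 drops to a single bond. On the left, C7 carries the isopropyl group and one hydrogen and is double-bonded to S5, which bears a formal positive charge; O1, attached to S5, bears a formal negative charge. In the partner, C9 carries the thiazole ring and C6 is the methylene end of the double bond. On the right the formal charges have gone, and C7, S5, O1, C9 and C6 make up a five-membered ring. The step drawn here, read from left to right, is a 1,3-dipolar cycloaddition of a sulfine (a thiocarbonyl oxide) to an alkene.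

The transition state and the minima on both sides were optimised at B3LYP-D3(BJ)/def2-SVP in gas phase, and each further level is a single-point energy on those same structures. At that saddle point the reacting atoms form a ring of five atoms, and the shape is exo. How high is the barrier at the level of the geometry? What does each of the other levels give for this saddle point? And how wide is the gap between each of those figures and the geometry's own?

What follows is electronic energy at B3LYP-D3(BJ)/def2-SVP in the gas phase wherever nothing else is named, with each barrier counted from the separated molecules. For the step as drawn, the calculation gives a 3.2 kcal/mol barrier in electronic energy above the separated molecules at B3LYP-D3(BJ)/def2-SVP in the gas phase. The first single point, on the same basis set, yields a 12.6 kcal/mol barrier in electronic energy above the separated molecules at B3LYP/def2-SVP//B3LYP-D3(BJ)/def2-SVP in the gas phase. Next in line, with the basis set changed, stands an 11.3 kcal/mol barrier in electronic energy above the separated molecules at B3LYP-D3(BJ)/def2-TZVP//B3LYP-D3(BJ)/def2-SVP in the gas phase. A different functional with its own basis set brings a 9.0 kcal/mol barrier in electronic energy above the separated molecules at M06-2X/6-311+G(d,p)//B3LYP-D3(BJ)/def2-SVP in the gas phase. The fourth single point delivers a 16.8 kcal/mol barrier in electronic energy above the separated molecules at ωB97X-D/def2-TZVP//B3LYP-D3(BJ)/def2-SVP in the gas phase.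

Now the two ends of the path. The closing of the ring carries a -44.5 kcal/mol reaction energy in electronic energy between the separate, relaxed molecules of the two sides at B3LYP-D3(BJ)/def2-SVP in the gas phase. The first single point assigns it a -35.2 kcal/mol reaction energy in electronic energy between the separate, relaxed molecules of the two sides at B3LYP/def2-SVP//B3LYP-D3(BJ)/def2-SVP in the gas phase. The second has a -26.2 kcal/mol reaction energy in electronic energy between the separate, relaxed molecules of the two sides at B3LYP-D3(BJ)/def2-TZVP//B3LYP-D3(BJ)/def2-SVP in the gas phase. The third supplies a -48.0 kcal/mol reaction energy in electronic energy between the separate, relaxed molecules of the two sides at M06-2X/6-311+G(d,p)//B3LYP-D3(BJ)/def2-SVP in the gas phase. The fourth comes with a -32.2 kcal/mol reaction energy in electronic energy between the separate, relaxed molecules of the two sides at ωB97X-D/def2-TZVP//B3LYP-D3(BJ)/def2-SVP in the gas phase.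

The shifts against the geometry's own level come in the same sequence. For the first single point, in electronic energy in the gas phase, the change from B3LYP-D3(BJ)/def2-SVP to B3LYP/def2-SVP//B3LYP-D3(BJ)/def2-SVP raises the barrier, counted from the separated molecules, by 9.4 kcal/mol. For the second, in electronic energy in the gas phase, the change from B3LYP-D3(BJ)/def2-SVP to B3LYP-D3(BJ)/def2-TZVP//B3LYP-D3(BJ)/def2-SVP raises the barrier, counted from the separated molecules, by 8.1 kcal/mol. With the third, in electronic energy in the gas phase, the change from B3LYP-D3(BJ)/def2-SVP to M06-2X/6-311+G(d,p)//B3LYP-D3(BJ)/def2-SVP raises the barrier, counted from the separated molecules, by 5.8 kcal/mol. And for the fourth, in electronic energy in the gas phase, the change from B3LYP-D3(BJ)/def2-SVP to ωB97X-D/def2-TZVP//B3LYP-D3(BJ)/def2-SVP raises the barrier, counted from the separated molecules, by 13.6 kcal/mol.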